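`[N-:2]=[N+:7]=[O:6].C/[CH:4]=[CH:3]\[N+](=O)[O-]`

Student: What changes in this ring closure when the group on C3 is a nitro group in one reaction and a cyanomethyl group in the other?

Tutor: Start with the two drawings and keep them side by side. The nitro member is `[N-:2]=[N+:7]=[O:6].C/[CH:4]=[CH:3]\[N+](=O)[O-]>>C[C@@H:4]1[N:2]=[N:7][O:6][C@@H:3]1[N+](=O)[O-]`, and the cyanomethyl member is `[N-:2]=[N+:7]=[O:6].C/[CH:4]=[CH:3]\CC#N>>C[C@@H:4]1[N:2]=[N:7][O:6][C@@H:3]1CC#N`. The three-atom molecule is the same in both, `[N-:2]=[N+:7]=[O:6]`. O6-C3 forms and N2-C4 forms, two new bonds, and a five-membered ring closes. C3-C4 drops to a single bond, and O6-N7 drops to a single bond. C4 carries a methyl group in both reactions. The one change sits on C3, an atom that takes on a new bond. In the nitro member the nitrogen of the nitro group stands directly on C3; in the cyanomethyl member a methylene carbon stands there, with the cyano group attached to it.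

With that in view, here is what stays open. What does the change on C3 do to the barrier? How does O6-C3, the new bond at the changed carbon, stand at the transition state? And where does each reaction end?

Take the energy question now. Unless something else is named, barriers are counted from the separated molecules and given in electronic energy, in the gas phase, at ωB97M-V/def2-TZVP//B3LYP-D3(BJ)/def2-SVP. In the calculation, going from the cyanomethyl member to the nitro member raises the barrier in electronic energy above the separated molecules at ωB97M-V/def2-TZVP//B3LYP-D3(BJ)/def2-SVP in the gas phase by 3.5 kcal/mol, from 28.6 kcal/mol to 32.1 kcal/mol.

Now go to the transition states themselves. In both members the reacting atoms form a ring of five atoms. By bond order is meant the Wiberg bond order in the IAO basis, by charge the IAO charge, at B3LYP-D3(BJ)/def2-SVP. As for the position along the path, the transition state is central in both members.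

The bond to ask about is O6-C3, at the carbon with the varied group, and beside it stands N2-C4. How far has each come in the nitro member? There, at the transition state of the nitro member, O6-C3 is less advanced than N2-C4.

How evenly do the two new bonds change in each member? The synchronicity at the transition state of the cyanomethyl member, 0.88, is larger than that at the transition state of the nitro member, 0.81.

O6 is the atom that bonds to C3. What charge does it carry in each member? The charge on O6 at the transition state of the nitro member, -0.26 e, is more positive than that at the transition state of the cyanomethyl member, -0.30 e.

What of the other reacting atoms, and of the mean progress of the forming bonds? The two members are about the same in the mean share of their change in bond order that the two forming bonds have made, the charge on N2, the charge on C3 and the charge on C4, all at the transition state.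

Where does each reaction end, once the ring stands? The reaction energy in electronic energy between the separate, relaxed molecules of the two sides at ωB97M-V/def2-TZVP//B3LYP-D3(BJ)/def2-SVP in the gas phase for the cyanomethyl member, -13.6 kcal/mol, and that for the nitro member, -13.7 kcal/mol, are about the same.

One pair of barriers remains for you to set beside the pair you already have: the barrier in electronic energy above the separated molecules at B3LYP-D3(BJ)/def2-SVP in the gas phase for the cyanomethyl member, 23.3 kcal/mol, is lower than that for the nitro member, 27.6 kcal/mol.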